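What can be read off the drawings alone? In the methyl member, `C/[CH:7]=[C:1](\C)[CH:3](C)[O:8]O`, the hydroperoxy oxygen O8 sits on C3, C3 is bonded to C1, and C1 is doubly bonded to C7. C1 bears a methyl group and C7 bears another. The product is `C[CH:7]([O:8]O)/[C:1](C)=[CH:3]\C`. Between the two drawings C3-O8 breaks and C7-O8 forms, C1-C7 drops to a single bond and C3-C1 rises to a double bond. The four reacting atoms make a ring of four at the saddle point. The hydrogen member, `C/[CH:7]=[C:1](\C)[CH2:3][O:8]O`, gives `C[CH:7]([O:8]O)[C:1](C)=[CH2:3]` by the same four changes.

What is changed, and where? The group on C3 is a methyl in one member and a hydrogen in the other. C3 is the atom that gives up its bond to oxygen, an atom of the reacting ring itself.

What would one say with no number at hand? The forecaster reasoned that the three allyl carbons would be short of electrons at the saddle point. It reasoned that a methyl on C3 would donate into that deficiency and would weaken the bond to be broken. The forecaster thought that the added methyl would cost something near the bridging oxygen, but it judged that cost to be outweighed by the electronic help. The methyl member was therefore expected to have the lower barrier, with a definite gap between the two.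

What has to be fixed so that an energy means anything? The convention: unless something else is named, an energy here is an electronic energy at B3LYP-D3/TZVP in the gas phase, and a barrier is counted from the reactant as the data set optimised it on its own. The energies are the RGD1 data set's own, at B3LYP-D3/TZVP; the set assigned each saddle point to its reaction with a trained classifier and reports no path followed from any of them at a DFT level; bond orders and charges are ours, at B3LYP-D3(BJ)/def2-SVP on the data set's geometries.

Which member has which barrier? On that question, the blind forecast that the methyl member would have the lower barrier holds: the barrier in electronic energy at B3LYP-D3/TZVP in the gas phase (above the reactant as the data set optimised it on its own) for the hydrogen member, 47.8 kcal/mol, is higher than that for the methyl member, 46.1 kcal/mol. The calculation gives the difference directly: the barrier in electronic energy at B3LYP-D3/TZVP in the gas phase (above the reactant as the data set optimised it on its own) of the methyl member lies 1.7 kcal/mol below that of the hydrogen member. On the size of the gap, the blind forecast of 2.5 kcal/mol for the gap by which the methyl member would lie below the other, both barriers taken in electronic energy at B3LYP-D3/TZVP in the gas phase (above the reactant as the data set optimised it on its own), came out 0.8 kcal/mol too large, which counts as a hit.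

Now the two saddle points. The changed group stands on C3. The bond to ask about next is C3-O8, and the calculation gives this: C3-O8 at the transition state of the hydrogen member, 2.18 Å, is shorter than that bond at the transition state of the methyl member, 2.22 Å. How does that bond stand against the forming one within each member? For the hydrogen member, C7-O8 at the transition state of the hydrogen member, 2.24 Å, is longer than C3-O8, 2.18 Å. For the methyl member, C7-O8 at the transition state of the methyl member, 2.22 Å, and C3-O8, 2.22 Å, are about the same.

A length says nothing on how much of its change a bond has made. For that a definition is needed: by bond order is meant the Wiberg bond order in the IAO basis, at B3LYP-D3(BJ)/def2-SVP on the data set's geometries. By that yardstick C3-O8 is further along than C7-O8 at the transition state of the methyl member, and C3-O8 is further along than C7-O8 at the transition state of the hydrogen member. Side by side, the two members are about the same in the C7-O8 distance, the share of its change in bond order that C7-O8 has made and the share of its change in bond order that C3-O8 has made, all at the transition state. On position, the transition state is central in both members.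

What remains is the energy of the step as a whole: the reaction energy in electronic energy at B3LYP-D3/TZVP in the gas phase (between the molecules of the two sides, each as the data set optimised it on its own) for the hydrogen member, -0.9 kcal/mol, and that for the methyl member, -0.8 kcal/mol, are about the same.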